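`C[C:1](=[S:6])[O:9][c:2]1ccc(-c2ncco2)cc1`

Look first at what sits on the reacting atoms. C1 carries a methyl group, a double bond to S6 and a single bond to O9. O9 is bonded to C2, a carbon of a benzene ring, and the position across that ring from C2 bears an oxazole ring.

Here is the step as drawn: `C[C:1](=[S:6])[O:9][c:2]1ccc(-c2ncco2)cc1>>C[C:1]([S:6][c:2]1ccc(-c2ncco2)cc1)=[O:9]`.

As drawn, from left to right, this step is a 1,3 shift of an aryl group from oxygen to sulfur in O-aryl thiono compounds.

What has to change? Look at the aryl carbon: C2-O9 breaks and C2-S6 forms. In the same step, O9-C1 rises to a double bond and C1-S6 drops to a single bond. The methyl group and the oxazole ring stay as drawn.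

Where do the structures come from? The saddle point and the minima on both sides were optimised at B3LYP-D3(BJ)/def2-SVP in the gas phase. Every other level you meet today is a single point on those geometries. You have three questions to keep in mind. How high is the barrier at the geometry's own level? What does each of the other levels give for this one saddle point? How large is each shift?

What follows is electronic energy at B3LYP-D3(BJ)/def2-SVP in the gas phase, with each barrier counted from the reactant at its lowest located minimum, wherever nothing else is named.

Start where the structures were found: there you meet a barrier of 40.9 kcal/mol at B3LYP-D3(BJ)/def2-SVP in the gas phase, in electronic energy, above the reactant at its lowest located minimum. Now keep the structures and change the level. Which one comes first? Take the level whose functional carries the same base name as the geometry's own. It gives a barrier of 40.8 kcal/mol at B3LYP/6-31G(d)//B3LYP-D3(BJ)/def2-SVP in the gas phase, in electronic energy, above the reactant at its lowest located minimum.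

The remaining three levels share one basis set. The first of them brings a barrier of 45.4 kcal/mol at M06-2X/def2-TZVP//B3LYP-D3(BJ)/def2-SVP in the gas phase, in electronic energy, above the reactant at its lowest located minimum. The second brings a barrier of 39.6 kcal/mol at PBE0-D3(BJ)/def2-TZVP//B3LYP-D3(BJ)/def2-SVP in the gas phase, in electronic energy, above the reactant at its lowest located minimum. The third brings a barrier of 42.8 kcal/mol at ωB97M-V/def2-TZVP//B3LYP-D3(BJ)/def2-SVP in the gas phase, in electronic energy, above the reactant at its lowest located minimum.

And what about the product end of the path? Take the levels in the same order. The geometry's own level gives a -11.0 kcal/mol reaction energy at B3LYP-D3(BJ)/def2-SVP in the gas phase, in electronic energy, between the reactant and the product, each at its lowest located minimum. Its namesake gives a -10.0 kcal/mol reaction energy at B3LYP/6-31G(d)//B3LYP-D3(BJ)/def2-SVP in the gas phase, in electronic energy, between the reactant and the product, each at its lowest located minimum. The three levels with the shared basis set give a -10.9 kcal/mol reaction energy at M06-2X/def2-TZVP//B3LYP-D3(BJ)/def2-SVP in the gas phase, in electronic energy, between the reactant and the product, each at its lowest located minimum, a -13.4 kcal/mol reaction energy at PBE0-D3(BJ)/def2-TZVP//B3LYP-D3(BJ)/def2-SVP in the gas phase, in electronic energy, between the reactant and the product, each at its lowest located minimum and a -11.9 kcal/mol reaction energy at ωB97M-V/def2-TZVP//B3LYP-D3(BJ)/def2-SVP in the gas phase, in electronic energy, between the reactant and the product, each at its lowest located minimum.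

Now go back to the barrier and take the shifts one at a time, in the order you have just used.

In electronic energy in the gas phase, the change from B3LYP-D3(BJ)/def2-SVP to B3LYP/6-31G(d)//B3LYP-D3(BJ)/def2-SVP moves the barrier, counted from the reactant at its lowest located minimum, by 0.1 kcal/mol: the two values count as about the same.

Next, in electronic energy in the gas phase, the change from B3LYP-D3(BJ)/def2-SVP to M06-2X/def2-TZVP//B3LYP-D3(BJ)/def2-SVP raises the barrier, counted from the reactant at its lowest located minimum, by 4.5 kcal/mol.

Then, in electronic energy in the gas phase, the change from B3LYP-D3(BJ)/def2-SVP to PBE0-D3(BJ)/def2-TZVP//B3LYP-D3(BJ)/def2-SVP lowers the barrier, counted from the reactant at its lowest located minimum, by 1.3 kcal/mol.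

Finally, in electronic energy in the gas phase, the change from B3LYP-D3(BJ)/def2-SVP to ωB97M-V/def2-TZVP//B3LYP-D3(BJ)/def2-SVP raises the barrier, counted from the reactant at its lowest located minimum, by 1.9 kcal/mol.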